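In the reactant `[CH3:8][C@@H:9]([O:3][CH:6]=[O:1])C(=O)N(C)C`, the stereocentre C9 bears one hydrogen, the methyl carbon C8, the ester oxygen O3 and the carbonyl carbon of a dimethylamide group. O3 links C9 to the formyl carbon C6, which bears one hydrogen and the carbonyl oxygen O1. The step as drawn is `CN(C)C(=O)[C@@H:9]([CH3:8])[O:3][CH:6]=[O:1]>>CN(C)C(=O)[CH:9]=[CH2:8].[O:3]=[CH:6][OH:1]`. As drawn, from left to right, this step is an ester pyrolysis (syn elimination of an acid from a carboxylic or carbonic ester). The reactant is the formate ester of the dimethylamide of lactic acid. On the product side stand two molecules: `[CH2:8]=[CH:9]C(=O)N(C)C`, the dimethylamide of acrylic acid, and `[O:3]=[CH:6][OH:1]`, formic acid. One new bond appears, H8-O1, and two are gone, H8-C8 and C9-O3. H8 passes from C8 to O1. C8-C9 rises to a double bond, which carries the dimethylamide group on C9, and C9 is no longer a stereocentre. In the formic acid, O3-C6 rises to a double bond and C6-O1 drops to a single bond. O1 is now the hydroxyl oxygen and O3 the carbonyl oxygen. At the transition state, the reacting atoms form a ring of six atoms, and the arrangement is s-cis: the oxygen of the dimethylamide carbonyl group lies on the same side of its bond to C9 as the forming double bond C8-C9. Electronic energies in the gas phase are used throughout; only the level of the energy changes: the geometries are those of B3LYP-D3(BJ)/def2-SVP; each reaction energy is taken between the separate, relaxed molecules of the two sides. The reaction energy of this step is 21.3 kcal/mol at B3LYP-D3(BJ)/def2-SVP, 19.0 kcal/mol at ωB97M-V/def2-TZVP; that is a shift of -2.3 kcal/mol. Over 220 counted steps of this class, the shift has a median of -2.0 kcal/mol, eight of ten from -3.3 kcal/mol to -0.9 kcal/mol; this step, one of those counted, lies inside that span. Given a further step of the class, the class's rule gives its reaction energy at ωB97M-V/def2-TZVP as the one at B3LYP-D3(BJ)/def2-SVP less 2.0 kcal/mol, usually to within 1.3 kcal/mol (how far the span above reaches from its median); the margin is on the shift between the two levels alone, not on how accurate either level is. Worked on this step, 21.3 kcal/mol less 2.0 kcal/mol makes 19.3 kcal/mol; the calculation at ωB97M-V/def2-TZVP has 19.0 kcal/mol, 0.3 kcal/mol away, inside the margin.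

How often such an estimate holds was counted on some computed cases of the class; for further cases it may hold less often.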